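`C[C:5](C)([C:9]#[CH:7])[O:8][S@@:6](=O)c1cccc(Cl)c1`

A: The bonds change in a ring of five reacting atoms at the transition state: C5, O8, S6, C7 and C9. The step as drawn is `C[C:5](C)([C:9]#[CH:7])[O:8][S@@:6](=O)c1cccc(Cl)c1>>C[C:5](C)=[C:9]=[CH:7][S:6](=O)(c1cccc(Cl)c1)=[O:8]`.

B: What do the structures on the left give you?

A: C5 carries two methyl groups, O8 and the alkyne carbon C9. The alkyne ends in C7, which bears a hydrogen. S6 holds O8, a second oxygen and the chlorinated aryl ring. Across the arrow, the new bond C7-S6 forms and C5-O8 breaks. C9-C5 rises to a double bond, and O8-S6 rises to a double bond. The triple bond between C7 and C9 is drawn as a double bond on the right, where C5, C9 and C7 make up an allene.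

B: What name does the step go by?

A: As drawn, from left to right, this step is a [2,3] rearrangement of a propargyl sulfinate to an allenyl sulfone.

B: Where does the geometry come from?

A: The saddle point and the minima on both sides were optimised at B3LYP-D3(BJ)/def2-SVP, in the gas phase. Every other level is a single point on those structures.

B: What does M06-2X/6-31G(d) do to the barrier? And what does ωB97X-D/6-311+G(d,p) do to it?

A: To settle the convention, unless something else is named, barriers are counted from the reactant at its lowest located minimum and given in electronic energy, in the gas phase, at B3LYP-D3(BJ)/def2-SVP. Taking the levels in turn, from B3LYP-D3(BJ)/def2-SVP to M06-2X/6-31G(d)//B3LYP-D3(BJ)/def2-SVP the barrier, counted from the reactant at its lowest located minimum, rises by 5.9 kcal/mol; both barriers are in electronic energy in the gas phase. Then, from B3LYP-D3(BJ)/def2-SVP to ωB97X-D/6-311+G(d,p)//B3LYP-D3(BJ)/def2-SVP the barrier, counted from the reactant at its lowest located minimum, rises by 3.5 kcal/mol; both barriers are in electronic energy in the gas phase.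

B: And the barriers themselves?

A: Level after level on the same structures (the saddle point and the minima on both sides, from B3LYP-D3(BJ)/def2-SVP), the barrier in electronic energy above the reactant at its lowest located minimum in the gas phase reads 29.8 kcal/mol at B3LYP-D3(BJ)/def2-SVP, 35.7 kcal/mol at M06-2X/6-31G(d) and 33.3 kcal/mol at ωB97X-D/6-311+G(d,p).

B: What about the energy of the whole step, from the sulfinate to the sulfone?

A: The calculation starts with a reaction energy that comes to -2.8 kcal/mol in electronic energy between the reactant and the product, each at its lowest located minimum at B3LYP-D3(BJ)/def2-SVP in the gas phase. Next comes a reaction energy that comes to -2.2 kcal/mol in electronic energy between the reactant and the product, each at its lowest located minimum at M06-2X/6-31G(d)//B3LYP-D3(BJ)/def2-SVP in the gas phase. The third entry is a reaction energy that comes to -5.7 kcal/mol in electronic energy between the reactant and the product, each at its lowest located minimum at ωB97X-D/6-311+G(d,p)//B3LYP-D3(BJ)/def2-SVP in the gas phase. Outside that comparison, ωB97M-V/def2-TZVP, which benchmarks usually find more accurate, gives this step a barrier of 30.3 kcal/mol and a reaction energy of -13.3 kcal/mol on the same geometries.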